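How high is the barrier of this step, and what does its transition state look like?

Let us begin with what the forecaster could see and what it could not. It had the structures, the bonds that change, the level, the medium and the question in front of it, and it had no number from the calculation. You can stand in the same place. Here is the step as drawn: `C[C:3]1=[CH:6][C@@H:11]2[C:5](=O)[O:2][C@H:9]1[C:10](Br)=[C:7]2C>>C[c:3]1[cH:6][cH:11][c:7](C)[c:10](Br)[cH:9]1.O=[C:5]=[O:2]`.

The step drawn here, read from left to right, is a retro-Diels-Alder loss of carbon dioxide from the bicyclic adduct of a 2-pyrone and an alkyne.

Read the left side atom by atom. C3, C6, C11, C7, C10 and C9 make a six-membered carbon ring. C3 and C7 each carry a methyl group, and C10 carries the bromine. The ring has two drawn double bonds, C6-C3 and C7-C10. Two atoms bridge C11 and C9: the carbonyl carbon C5 and the oxygen O2. On the right side, the same six carbons form a benzene ring, and C5 and O2 have left as carbon dioxide. Two bonds must break for that, C11-C5 and C9-O2.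

Now follow the forecaster's thinking. The forecaster reasoned that the step would make an aromatic ring and a very stable linear molecule out of a bicycle, and it judged the driving force to be very large. The transition state should come early with so large a driving force. The forecaster argued that part of the aromatic stabilisation would already be felt at the transition state, and that this should keep the barrier down. The forecaster expected the two breaking bonds to differ. The forecaster thought that positive character building on C9 would be eased by the C7-C10 double bond, and it expected C9-O2 to run ahead of C11-C5. The neighbouring C6-C3 double bond should help C11-C5 to break. The forecaster concluded that C9-O2 would be the longer bond at the transition state, and it expected both bonds to be stretched beyond a normal single bond. The forecaster inferred a figure for the barrier and one for each of the two lengths.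

Now we can turn to the calculation, and we take the energies first. What follows is free energy (harmonic, 1 atm) at ωB97M-V/def2-TZVP on geometries from B3LYP-D3(BJ)/def2-SVP in the gas phase wherever nothing else is named, with each barrier counted from the reactant at its lowest located minimum. The two sides of the step stand apart by a -56.1 kcal/mol reaction energy in free energy (harmonic, 1 atm) between the separate, relaxed molecules of the two sides at ωB97M-V/def2-TZVP//B3LYP-D3(BJ)/def2-SVP in the gas phase.

Next comes the climb itself, which you can read across several methods. On the geometries optimised at B3LYP-D3(BJ)/def2-SVP, the saddle point's and those of the minima on both sides, the barrier in free energy (harmonic, 1 atm) above the reactant at its lowest located minimum in the gas phase comes to 14.0 kcal/mol at B3LYP-D3(BJ)/def2-SVP, 13.5 kcal/mol at B3LYP/6-31G(d), 13.2 kcal/mol at B3LYP-D3(BJ)/6-31G(d), 16.3 kcal/mol at PBE0-D3(BJ)/def2-TZVP and 18.6 kcal/mol at ωB97M-V/def2-TZVP. The blind forecast of 27.0 kcal/mol for the barrier in free energy (harmonic, 1 atm) above the reactant at its lowest located minimum at ωB97M-V/def2-TZVP//B3LYP-D3(BJ)/def2-SVP in the gas phase lies 8.4 kcal/mol over the calculated value.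

Let us go to the top of that climb. The optimised saddle point has a single imaginary frequency of 565i cm-1. Of the stretching of the two breaking bonds in the imaginary mode, C9-O2 makes up 56%.

Now take the carbon-carbon bond and compare its two ends. The structures show a C11-C5 distance of 1.55 Å at the reactant end of the path and a C11-C5 distance of 1.74 Å at the transition state. The forecast of 2.15 Å for C11-C5 is 0.41 Å longer than the calculated value.

The carbon-oxygen bond comes next, with a C9-O2 distance of 1.46 Å at the reactant end of the path and a C9-O2 distance of 1.95 Å at the transition state. The forecast of 2.30 Å for C9-O2 is 0.35 Å longer than the calculated value.

Distances are one measure of a bond, and there is a second one to look at. Bond orders are Wiberg bond orders in the IAO basis and charges are IAO charges, at B3LYP-D3(BJ)/def2-SVP. The bond order of C11-C5 at the transition state, 0.66, is larger than that of C9-O2, 0.44. Around the ring, the saddle point has a C6-C3 bond order of 1.68 at the transition state and a C7-C10 bond order of 1.61, and the departing fragment has an O2-C5 bond order of 1.41.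

Finally, we can place the saddle point along the path. C11-C5 stands at 28% of its change in bond order, and C9-O2 stands at 51% of its change in bond order. The two breaking bonds have made 40% of their change in bond order on average. The calculation also has a synchronicity of 0.70 at the transition state. The blind forecast that the transition state would be early holds: this is an early transition state.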